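Bonds to make and break in `CC[CH2:4][C:2](C)(C)[N+:1](=[O:3])[O-:7]>>CC[CH:4]=[C:2](C)C.[N:1](=[O:3])[OH:7]`: H4-O7 forms, while H4-C4 and C2-N1 break.

As drawn, from left to right, this step is a five-centre loss of nitrous acid from a nitroalkane.

Start with the reactant, `CC[CH2:4][C:2](C)(C)[N+:1](=[O:3])[O-:7]`, one neutral molecule. Look at C2 in it: a quaternary carbon with N1, two methyl groups and C4 as its neighbours, and no hydrogen of its own. Next door, C4 is a methylene carbon: it bears H4, a second hydrogen and an ethyl group, and its remaining bond goes to C2. The nitro group hangs on C2 through N1. N1 carries the formal positive charge, O3 is doubly bound to it, and O7 is singly bound to it and carries the formal negative charge. Reading along the bonds, H4, C4, C2, N1 and O7 make a chain of five atoms, with H4 at one end and O7 at the other. These are the atoms of the step.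

Now the bookkeeping. H4 leaves C4 and ends up on O7, and the nitrogen departs with both its oxygens when C2-N1 breaks. Two molecules come out. In `CC[CH:4]=[C:2](C)C`, C4-C2 rises to a double bond: C4 bears its ethyl group and its second hydrogen, and C2 bears its two methyl groups with N1 gone. In `[N:1](=[O:3])[OH:7]`, N1 has lost its carbon, O7 now bears the former H4, and the formal charges are gone.

The geometries come from B3LYP-D3(BJ)/def2-SVP; the barriers, electronic energies in the gas phase, count from the reactant at its lowest located minimum.

42.6 kcal/mol at B3LYP/def2-SVP, 43.1 kcal/mol at B3LYP-D3(BJ)/def2-SVP: this step's barrier moves by +0.5 kcal/mol between the two.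

The 37 steps of its class computed alike show +0.2 kcal/mol in the median for that change, eight of ten between -0.1 kcal/mol and +0.7 kcal/mol: this step lies inside that span.

The class's median move, +0.2 kcal/mol, is small: what counts on a next step of this class computed alike is the allowance: the barrier at B3LYP/def2-SVP with the median added came within 0.5 kcal/mol of the barrier at B3LYP-D3(BJ)/def2-SVP in eight of ten or more of these steps.

For this step too the sum came within the allowance: 42.8 kcal/mol, 0.3 kcal/mol from its barrier at B3LYP-D3(BJ)/def2-SVP; without the median added the miss is 0.5 kcal/mol; this step is one of the 37 steps counted.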